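`FC(F)(F)c1ccc(/[CH:8]=[CH:2]/[CH2:1][SiH3:4])cc1>>FC(F)(F)c1ccc([C@@H:8]([CH:2]=[CH2:1])[SiH3:4])cc1`

`O=C(C(F)(F)F)/[CH:8]=[CH:2]/[CH2:1][SiH3:4]>>O=C(C(F)(F)F)[C@@H:8]([CH:2]=[CH2:1])[SiH3:4]`

As drawn, from left to right, either reaction is a 1,3-silyl shift of an allylsilane.

What stays the same in both reactions is the reacting chain: Si4, which carries three hydrogens, is bonded to the methylene carbon C1, C1 is bonded to C2, and C2 is double-bonded to C8. In both, Si4-C1 breaks and Si4-C8 forms, while C1-C2 rises to a double bond and C2-C8 drops to a single bond. The one group that is changed stands on C8, directly on an atom that acquires a new bond. In the 4-(trifluoromethyl)phenyl member it is a benzene ring, joined to C8 through one ring carbon and bearing a trifluoromethyl group at the opposite ring position. In the trifluoroacetyl member it is a carbonyl group, whose carbon is joined to C8 and to a trifluoromethyl group. The trifluoromethyl group of each member therefore stands further off from the reacting atoms. In each product, C8 carries Si4, one hydrogen, C2 and the unchanged group, and it is drawn as a stereocentre. C2 and C1 make up a vinyl group, with C1 as its methylene end.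

The numbers compared are electronic energies in the gas phase; a gap is called only where it is larger than 1.0 kcal/mol; both members' barriers are counted from the reactant at its lowest located minimum; each structure is the one optimised at B3LYP-D3(BJ)/def2-SVP, whatever the level of its energy. At B3LYP-D3(BJ)/def2-SVP, the 4-(trifluoromethyl)phenyl member has a barrier of 47.5 kcal/mol and the trifluoroacetyl member one of 40.9 kcal/mol, a gap of 6.6 kcal/mol with the trifluoroacetyl member as the lower. At ωB97M-V/def2-TZVP the barrier is 46.8 kcal/mol for the 4-(trifluoromethyl)phenyl member and 40.1 kcal/mol for the trifluoroacetyl member; the gap is 6.7 kcal/mol, and the lower barrier is the trifluoroacetyl member's. With the change of level the 4-(trifluoromethyl)phenyl member's barrier moves by -0.7 kcal/mol and the trifluoroacetyl member's by -0.8 kcal/mol; the gap between the two, counted as the trifluoroacetyl member's barrier less the 4-(trifluoromethyl)phenyl member's, changes from -6.6 kcal/mol to -6.7 kcal/mol, by 0.1 kcal/mol. For the 245 pairs counted in this class, which 186 reactions make up, a barrier's move has a median size of 0.8 kcal/mol, a gap's move one of 0.5 kcal/mol, and eight of ten gaps move by no more than 1.5 kcal/mol; counted over the 158 pairs whose gap is called at B3LYP-D3(BJ)/def2-SVP: the same order at ωB97M-V/def2-TZVP in 135, the other order in none, too close to call in 23; the count holds this pair too. With a further pair of the class in view, the gap at ωB97M-V/def2-TZVP is usually found within 1.5 kcal/mol of the gap at B3LYP-D3(BJ)/def2-SVP; the barriers themselves move somewhat further: 0.8 kcal/mol in the median against 0.5 kcal/mol, less than twice as far; how true either level is lies outside these numbers. For this pair the gap's move is 0.1 kcal/mol: within the 1.5 kcal/mol of eight in ten; and the order stands: the lower barrier is the trifluoroacetyl member's at B3LYP-D3(BJ)/def2-SVP and at ωB97M-V/def2-TZVP.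

How often such an estimate holds was counted on some computed cases of the class; for further cases it may hold less often.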